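What margin do I keep when I carry the barrier of this step over to a further step of its class?

Begin with the drawing and the groups around the reacting atoms: `COC[C@@H:4]([CH:2]=[CH2:1])[N+:9](C)(C)[O-:3]>>COC/[CH:4]=[CH:2]/[CH2:1][O:3][N:9](C)C`. C4 is a stereocentre that bears a hydrogen, a methoxymethyl group, a vinyl group made up of C2 and C1, and N9. N9 carries two methyl groups and O3, with a formal positive charge on N9 and a formal negative charge on O3. C1 is the methylene end of the vinyl group, and it stands two bonds away from C4.

As drawn, from left to right, this step is a [2,3]-Meisenheimer rearrangement of an allylic amine oxide.

The reacting atoms form a chain of five in the order O3, N9, C4, C2, C1. Across that chain, C1-O3 forms and C4-N9 breaks. C2-C4 rises to a double bond, and C1-C2 drops to a single bond. The product is new in three places: a double bond between C4 and C2, drawn trans, with the methoxymethyl group on C4; a methylene C1 on C2 that now bears O3; and N9 and O3 with no formal charge on either.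

B3LYP-D3(BJ)/def2-SVP for energies, geometries and harmonic frequencies alike, an ideal gas at 298.15 K and 1 atm; in this class one molecule passes through the saddle point, and barriers count from the reactant at its lowest located minimum. To the electronic barrier are added the changes in zero-point energy and thermal enthalpy and the entropy term, which is minus the temperature times the change in entropy. A barrier of 9.1 kcal/mol in free energy stands beside this step's electronic barrier of 10.1 kcal/mol: the correction is -1.0 kcal/mol. -1.2 kcal/mol is the median correction over 91 of the class's steps, and -2.1 kcal/mol to -0.3 kcal/mol holds four in five of them; the step told here lies inside that range. The rule to carry over: electronic barrier less 1.2 kcal/mol gives the barrier in free energy, within 0.9 kcal/mol for at least four in five counted steps. Applied here the rule yields 8.9 kcal/mol, the calculation 9.1 kcal/mol; that leaves 0.2 kcal/mol, which is inside the margin. This step's electronic barrier is better taken from ωB97M-V/def2-TZVP, which on the same geometries gives 20.5 kcal/mol.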